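In the drawing `C[C:7]#[N+:4][CH2-:8].C/[N:2]=[CH:1]/CC(F)(F)F>>C[C:7]1=[N:4][CH2:8][N:2](C)[C@@H:1]1CC(F)(F)F`, a methyl group sits on C7 of the nitrile ylide and C8 is a methylene end with two hydrogens, while the imine carries a methyl group on N2 and, on C1, one hydrogen and a trifluoroethyl group. The step drawn here, read from left to right, is a 1,3-dipolar cycloaddition of a nitrile ylide to an imine. The ylide, `[CH2-:8][N+:4]#[C:7]C`, has a carbon-nitrogen triple bond, a formal positive charge on N4 and a formal negative charge on C8. The imine, `C/[N:2]=[CH:1]/CC(F)(F)F`, has its carbon-nitrogen double bond at C1-N2. The product, `C[C:7]1=[N:4][CH2:8][N:2](C)[C@@H:1]1CC(F)(F)F`, is one neutral molecule with a five-membered ring. Two new bonds stand in it: C7-C1 forms between the ylide carbon that bears the methyl group and the imine carbon, and C8-N2 forms between the methylene end and the imine nitrogen. C1-N2 drops to a single bond. The triple bond of the ylide appears on the product side as the carbon-nitrogen double bond of the ring. No pair of atoms bonded on the left is parted on the right. The formal charges on N4 and C8 are gone in the product. In the ring, C8 stands between the two nitrogen atoms, N2 and N4. C1 is a stereocentre in the product, drawn as one enantiomer. Throughout this class two molecules become one; for both reaction energies the reactant side's energy is taken off the product side's: a difference between the separate, relaxed molecules of the two sides; the level is B3LYP-D3(BJ)/def2-SVP in the gas phase, for geometries and harmonic frequencies too. This step has an electronic reaction energy of -62.9 kcal/mol; with zero-point energy it stands at -57.0 kcal/mol: a correction of +5.9 kcal/mol. Every vibration keeps some energy even at absolute zero, its zero-point energy; where two molecules join, part of their translation and rotation turns into new vibrations, which add to the product side's zero-point energy. Over 22,029 computed steps of every class in which two molecules become one (up to 28 non-hydrogen atoms), the median of the corrections is +4.5 kcal/mol and four in five fall between +3.4 kcal/mol and +5.6 kcal/mol; where no class is known, add 4.5 kcal/mol to the electronic reaction energy and keep a margin of 1.1 kcal/mol. That margin comes from the classes counted, most of them cycloadditions, and holds less often outside them. +5.9 kcal/mol is the median correction of 45 counted steps of this one class; four in five of them lie from +5.7 kcal/mol to +6.5 kcal/mol; the step told here stands inside that range. With the class known, add 5.9 kcal/mol to a further step's electronic reaction energy to get the one with zero-point energy, with a margin of 0.6 kcal/mol, as far as that range reaches from the median; the two margins come from how far the corrections scatter; the error of the level itself is in neither. For this step the count of molecules alone leads to -58.4 kcal/mol, the calculation to -57.0 kcal/mol: a gap of 1.4 kcal/mol, outside the count's margin of 1.1 kcal/mol. With the class's median, -62.9 kcal/mol plus 5.9 kcal/mol, the estimate for this step, -57.0 kcal/mol, meets the computed value to the tenth; the nearer estimate is the class's.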